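What could the forecaster see, and what not? It could see two drawn molecules, the product, and the list of bonds that change. It saw no length, no bond order and no energy from the calculation.

The whole reaction is `FC(F)(F)[C:6]#[N+:7][O-:2].CO[C:4]1=[CH:1]CCC1=O>>CO[C@:4]12C(=O)CC[C@H:1]1[C:6](C(F)(F)F)=[N:7][O:2]2`. To name the two molecules: partner A is `[O-:2][N+:7]#[C:6]C(F)(F)F`, which bears O2, C6 and N7, and partner B is `CO[C:4]1=[CH:1]CCC1=O`, which bears C1 and C4. Two bonds form, C6-C1 and O2-C4. With N7 between C6 and O2, the reacting atoms close a ring of five atoms. C4 carries a methoxy group and sits next to the ring ketone, and C6 carries the trifluoromethyl group.

From these drawings the forecaster reasoned that the trifluoromethyl group would pull electron density out of partner A and make C6 its electrophilic end. It reasoned that the methoxy group on C4 would push density onto C1. The carbon-carbon contact was therefore expected to be the tighter of the two at the saddle point. The forecaster thought that the attack of O2 on C4 would be held back by the substituents that C4 already bears, so that this contact should still be the longer one. The forecaster judged that ring formation would be strongly exergonic, and it inferred that the transition state would come early. For the barrier, the forecaster assumed that an electronically matched pair would have a low intrinsic cost, and it expected the loss of translational and rotational freedom on joining two molecules to be the main charge in free energy.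

What has to be known before anything else? Whether there is one saddle point and what it looks like. In the calculation the path has a single stage, and the saddle point has a single imaginary frequency of 338i cm-1.

How close are the two carbon atoms there? The optimised structure shows C6-C1 measuring 2.22 Å at the transition state. On that distance, the forecast of 2.12 Å for C6-C1 came out 0.10 Å too short, which counts as a hit.

And the oxygen end? Here the geometry has O2-C4 measuring 2.75 Å. The forecast of 2.42 Å for O2-C4 came out 0.33 Å too short.

Distances alone do not say how much bonding is present, so a second measure is needed; by bond order is meant the Wiberg bond order in the IAO basis, by charge the IAO charge, at B3LYP-D3(BJ)/def2-SVP. By that measure C6-C1 has made 27% of its change in bond order at the transition state, and O2-C4 has made 10% of its change in bond order. The mean is the next thing to ask for: on average the two forming bonds stand at 18% of their change in bond order. As to where the saddle point lies on the way, the blind forecast that the transition state would be early holds: this is an early transition state.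

What does it cost each molecule to reach this shape? An energy needs its convention, and what follows is free energy (low modes after Grimme, 1 M) at M06-2X/def2-TZVP on geometries from B3LYP-D3(BJ)/def2-SVP in the gas phase wherever nothing else is named, with each barrier counted from the separated molecules. The split of the electronic barrier is this: the 13.3 kcal/mol of electronic energy to distort partner A, the 4.0 kcal/mol of electronic energy to distort partner B and the electronic interaction energy of -15.6 kcal/mol between them add up to the barrier of 1.7 kcal/mol in electronic energy above the separated molecules at B3LYP-D3(BJ)/def2-SVP in the gas phase.

Where does the step end up? The computed balance is a reaction energy of -32.4 kcal/mol in free energy (low modes after Grimme, 1 M) between the separate, relaxed molecules of the two sides at M06-2X/def2-TZVP//B3LYP-D3(BJ)/def2-SVP in the gas phase.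

How high, finally, is the climb in the quantity that was asked for? The calculation arrives at a barrier in free energy (low modes after Grimme, 1 M) above the separated molecules at M06-2X/def2-TZVP//B3LYP-D3(BJ)/def2-SVP in the gas phase that comes to 24.2 kcal/mol. Against this number, the blind forecast of 22.0 kcal/mol for the barrier in free energy (low modes after Grimme, 1 M) above the separated molecules at M06-2X/def2-TZVP//B3LYP-D3(BJ)/def2-SVP in the gas phase came out 2.2 kcal/mol too low.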